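In the reaction as drawn, `COC(=O)[C@:7]12[C@](C)(F)C[C@H:8]([CH:5]=[CH:4]1)[O:6][C:1]2=O>>COC(=O)[C:7]1=[CH:4][CH:5]=[CH:8]C[C@@]1(C)F.O=[C:1]=[O:6]`, C7 carries a methyl ester group and is bonded to a ring carbon that bears a methyl group and a fluorine atom, while C8 carries one hydrogen and is bonded to a methylene carbon. As drawn, from left to right, this step is a retro-Diels-Alder loss of carbon dioxide from the bicyclic adduct of a 2-pyrone and an alkene. The reactant is a bicyclic lactone with C7 and C8 as its bridgehead atoms. Three two-atom bridges join them: the alkene pair C4 and C5, the saturated pair of the fluorinated carbon and the methylene carbon, and the lactone pair C1 and O6. In that last bridge, C1 is a carbonyl carbon attached to C7, and O6 is the ring oxygen attached to C8. Both bonds that tie the lactone bridge to the skeleton are lost: C7-C1 breaks and C8-O6 breaks. C1, O6 and the carbonyl oxygen on C1 make up the carbon dioxide, in which O6-C1 rises to a double bond. In the carbon skeleton, C7-C4 rises to a double bond, C5-C8 rises to a double bond, and C4-C5 drops to a single bond. The other product is a six-membered carbocycle with two conjugated double bonds: C7 now bears the ester group on a double bond, and C8 bears its hydrogen on a double bond. Harmonic frequencies, geometries and energies all come from B3LYP-D3(BJ)/def2-SVP, gas phase; both barriers are heights above the reactant at its lowest located minimum; throughout this class one molecule passes through the saddle point. Vibrations keep half a quantum each even at absolute zero: the zero-point energy; its change on the way to the saddle point goes into the barrier. This step has an electronic barrier of 27.7 kcal/mol; with zero-point energy it stands at 25.3 kcal/mol: a correction of -2.4 kcal/mol. A median correction of -2.6 kcal/mol comes from 413 counted steps of the class; the range -2.7 kcal/mol to -2.4 kcal/mol covers four of five; the step told here lies at the upper end of that range. With 2.6 kcal/mol taken off, the electronic barrier met the barrier with zero-point energy within 0.2 kcal/mol in at least four of five counted steps; the same serves for a further step of the class. For this step the median correction gives 25.1 kcal/mol, the computed barrier 25.3 kcal/mol: a gap of 0.2 kcal/mol, inside the margin.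

How often such an estimate holds was counted on some computed cases of the class; for further cases it may hold less often.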